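Notes on the neighbours of the moving bond, starting with case A: `c1[cH:4][c:1](-[n:5]2[c:2]3c(c([nH]c([cH:6]3)C[C@H](C)C(F)(F)F)=O)c[n:8]2)[c:7]([Cl:9])cc1`. Around N5-C1 of case A, N8 is bare, C2 belongs to a fused ring, C4 bears a hydrogen and C7 bears a chlorine. Now for case B: `c1(c2[c:11]([n:17]c(C)[nH]c2=O)[n:15]([n:12]1)-[c:10]1[c:14](ccc[cH:16]1)Cl)SC`. Around N15-C10 of case B, C14 bears a chlorine, C16 bears a hydrogen, C11 belongs to a fused ring and N12 is bare. The same set of neighbours turns up in both drawings. Each moving bond joins a pyrazole nitrogen to a carbon of a benzene ring, and that ring carries a chlorine on a carbon beside the bond and a hydrogen on the carbon at the other side. On the pyrazole side, each bond has a bare ring nitrogen on one flank and a ring-fusion carbon on the other.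

Go a single atom out and the drawings part. C2 leads to a ring carbon bearing H6, whereas C11 leads to the bare ring nitrogen N17. Beyond N8 sits a ring carbon with a hydrogen, and beyond N12 sits a ring carbon with a methylthio group. The molecules differ in more than the groups beside the axis. The pyrazole is fused to a pyridinone ring with a branched trifluoromethyl side chain in case A, and to a pyrimidinone ring with a methyl group in case B. In each the step is a rotation around the bond between two aromatic rings, through the flat form. Start and end carry the same drawing in each case. The neural network potential OrbMol v2 yielded both geometries and energies. At the top of the barrier C2 of case A faces C4 and N8 faces C7. What does that trip cost? Gas-phase electronic energy is meant, counted from the starting form. The computation finds a 13.1 kcal/mol barrier for case A. A single starting conformer stands behind each barrier. The step of case A ends 1.1 kcal/mol above its start, which leaves a return barrier of case A of 12.0 kcal/mol.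

On to the geometry. The angle between the two ring planes of case A moves from about 60° through 1° at the top of the barrier to about 65°. The dihedral angle C2-N5-C1-C7 of case A measures -179° at the top of the barrier. On the edge where C2 of case A faces C4, the closest contact at the top of the barrier is H6···H4 at 1.70 Å. At the top of the barrier, where N8 of case A meets C7, N8···Cl9 is down to 2.82 Å. The angle N5-C1-C7 of case A reads 125° at the top of the barrier, against 121° in the starting form and 121° in the final form. N5-C1 of case A reads 1.43 Å at the top of the barrier, against 1.42 Å in the starting form and 1.42 Å in the final form. The potential approximates ωB97M-V in def2-TZVPD. Going through the plane brings C11 of case B past C16 and N12 past C14. And what about the molecule with bare N17 beside its fused carbon? The search turns up a saddle point 6.7 kcal/mol above the start for case B. The end of case B lies at 0.0 kcal/mol against the start, which counts as level. The angle between the two ring planes of case B reads 0° at the top of the barrier, against about 65° in the starting form and about 65° in the final form. Where C11 of case B passes C16, N17···H16 closes to 2.10 Å at the top of the barrier. One saddle point was located per molecule, and others may exist. Now put the pair side by side. The barrier of case A is 6.4 kcal/mol higher than that of case B.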